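A: The forecaster saw the structures, the two bonds that change, the level and the medium, and it saw no number of the calculation. The reaction as drawn is `C(C)C(C)([N:4]([C@@H]1[C@@H](c2cccnc2)C(C1=O)=O)CCC[CH2:6][Br:1])C>>C(C)(C)(CC)[N+:4]1([C@@H]2[C@H](C(C2=O)=O)c2cccnc2)CCC[CH2:6]1.[Br-:1]`.

B: What stands on the nitrogen?

A: The reactant holds a four-membered ring with two adjacent carbonyl groups and a pyridyl substituent. N4 bears that ring, a tertiary alkyl group and a chain of four carbons ending in C6, with Br1 on C6. N4-C6 forms and C6-Br1 breaks. The product cation holds a five-membered ring, and bromide stands apart as the anion. As drawn, the step is a displacement of bromide by an amine of the same chain, which closes a ring.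

B: What did the forecaster make of the charges?

A: The forecaster reasoned that a neutral molecule gives an ion pair here, and that nothing in the gas phase would ease that charge separation. It expected this separation to weigh on the barrier.

B: And the nitrogen?

A: The forecaster judged N4 a poor nucleophile. It reasoned that the tertiary alkyl group would obstruct the approach to C6. It thought that the two carbonyl groups would make the lone pair less available, and that the pyridyl ring would withdraw a little further.

B: Anything in favour?

A: The forecaster thought the primary carbon C6 should be easy to reach, and the tether should hold it close. It expected the departing bromide to gain some help from polarised hydrogens nearby. The forecaster assumed the ring closure would bend the nitrogen, carbon and bromine arrangement somewhat.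

B: And the transition state?

A: The forecaster pictured C6-Br1 strongly stretched beyond its normal length there. It expected N4-C6 to be developed but to stay longer than in the product.

B: What is the barrier?

A: The origin of geometries and energies is a neural network potential, OrbMol v2. Gas-phase free energy (low modes after Grimme, at 298 K and 1 atm) is meant, measured from the starting minimum. The calculation arrives at a barrier of 29.9 kcal/mol. The blind forecast of 26.0 kcal/mol for the barrier lies 3.9 kcal/mol under the calculated value. The path began from a single starting conformer.

B: Then the products?

A: This step carries a reaction energy of 20.2 kcal/mol, from one end of the path to the other, where the products remain together as an ion pair.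

B: And the two bonds at the transition state?

A: GFN2-xTB yielded the bond orders, of Wiberg's kind. The saddle point has a bond order of 0.41 for N4-C6 at the saddle point and a bond order of 0.45 for C6-Br1.

B: What about the distances on the bromine side?

A: The optimised reactant has C6-Br1 at 1.96 Å at the path's reactant end. The saddle point shows C6-Br1 of length 2.58 Å in the transition state. The guess of 2.60 Å for C6-Br1 is 0.02 Å longer than the calculated value.

B: And on the nitrogen side?

A: The optimised product has N4-C6 at 1.54 Å at the path's product end. The saddle point shows an N4-C6 distance of 1.99 Å at the saddle point. The forecast of 2.02 Å for N4-C6 is 0.03 Å longer than the calculated value. The potential imitates ωB97M-V/def2-TZVPD. The uphill reaction energy belongs to the gas phase. A polar solvent stabilises the ammonium and bromide ions, and there such a ring closure runs downhill.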